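Which bonds change in this O-aryl thiono compound, and what barrier does the step have?

Start with the drawing, and with what sits on the reacting atoms: `C[C:4](=[S:6])[O:3][c:8]1ccccc1C1CCC1>>C[C:4]([S:6][c:8]1ccccc1C1CCC1)=[O:3]`. As drawn, from left to right, this step is a 1,3 shift of an aryl group from oxygen to sulfur in O-aryl thiono compounds.

Look at the left side. C4 carries a methyl group, a double bond to S6 and a single bond to O3. O3 has two neighbours, C4 and C8, and it links the thiocarbonyl carbon to the aryl group. C8 is a carbon of a benzene ring and holds no hydrogen. One ring atom beside C8 carries a cyclobutyl group, a saturated ring of four carbons attached through one of them; the other ring atom beside C8 carries a hydrogen. S6 is a terminal atom on the left side, bonded to C4 alone.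

Now the changes, taken from the labels. C8-O3 breaks, and C8-S6 forms. Between C4 and its two heteroatoms the drawing swaps the bond types: O3-C4 rises to a double bond, and C4-S6 drops to a single bond. The product is a thioester: S6 now bridges C4 and C8, and O3 is a terminal carbonyl oxygen on C4.

Both barriers start from the reactant at its lowest located minimum; B3LYP-D3(BJ)/def2-SVP is the level of geometries, harmonic frequencies and energies alike; the gas is ideal, 1 atm, 298.15 K; in this class one molecule passes through the saddle point. To the electronic barrier are added the changes in zero-point energy and thermal enthalpy and the entropy term, which is minus the temperature times the change in entropy. This step's correction, -1.0 kcal/mol, is the barrier in free energy, 40.5 kcal/mol, less the electronic barrier, 41.5 kcal/mol. A median correction of -1.1 kcal/mol comes from 253 counted steps of the class; the range -1.8 kcal/mol to -0.4 kcal/mol covers four of five; the step told here lies inside that range. Once 1.1 kcal/mol was taken off, the electronic barrier came within the margin, 0.7 kcal/mol, of the barrier in free energy in at least four of five counted steps; estimate a further step likewise. Applied here the rule yields 40.4 kcal/mol, the calculation 40.5 kcal/mol; that leaves 0.1 kcal/mol, which is inside the margin.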